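Let us start with what stands on the board. The reactant `OC1C[O:4][CH2:9]1` is a four-membered ring holding one oxygen, O4, and three carbons. C9 is bonded directly to O4, it carries the two hydrogens H9a and H9b, and its other ring neighbour is the carbon that bears the hydroxyl group. The whole step reads `OC1C[O:4][CH2:9]1>>[H][H].O[C@H]1C[O+:4]=[C-:9]1`. On C9 two things happen as drawn: C9-H9a breaks and C9-H9b breaks, and between the two departing hydrogens H9a-H9b forms. The three reacting atoms C9, H9a and H9b make up a ring of three atoms at the saddle point. What stays is `O[C@@H]1[C-:9]=[O+:4]C1`, where C9 has no hydrogen, carries a formal negative charge and is drawn with a double bond to a formally positive O4; the other product is `[H][H]`.

Before we look at any number, we ask what somebody would expect who sees the drawings alone. The forecaster read the step as both hydrogens leaving one carbon, with a singlet carbene left that the lone pair of the neighbouring ring oxygen should stabilise. The step was still expected to cost a great deal, two bonds from carbon to hydrogen being given up for the one bond of dihydrogen and a carbene, with the four-membered ring offering no relief and the hydroxyl group a spectator. The forecaster placed the barrier where the corresponding loss of dihydrogen from simple alcohols and ethers should lie, with the oxygen lone pair expected to help somewhat. On geometry, the forecaster expected H9b to be stretched away from C9, behaving almost like a hydride moving onto the other hydrogen, and the hydrogen-hydrogen distance to be already close to that of the free molecule, slightly stretched. From the expected cost of the step, the forecaster reasoned that the saddle point should sit toward the product side, a late transition state.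

Now the calculation, at B3LYP-D3(BJ)/def2-SVP in the gas phase. We take geometry to begin with. This level starts from C9-H9a at 1.10 Å at the reactant end of the path and C9-H9b at 1.11 Å. The saddle point shows H9a-H9b at 0.97 Å and C9-H9a at 1.28 Å and C9-H9b at 1.92 Å at the transition state, and the free molecule at the far side has H9a-H9b at 0.76 Å at the product end of the path. Are the two hydrogens on C9 treated alike? On the bond orders, the Wiberg bond order (IAO basis) of C9-H9a at the transition state, 0.55, is larger than that of C9-H9b, 0.44. The charges speak to the hydride picture: the model gives H9b carrying an IAO charge of 0.11 e at the reactant end of the path, and then H9b carrying an IAO charge of -0.12 e at the transition state beside H9a carrying an IAO charge of 0.14 e. For the ring oxygen we find a Wiberg bond order (IAO basis) of 1.26 for O4-C9. How much of the bond change is done? The model gives a mean progress of 46% over the three forming and breaking bonds (by Wiberg bond order), with a synchronicity of 0.91 at the transition state, and the path runs in one stage. The vibration that carries the system across has a single imaginary frequency of 897i cm-1.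

Then the energy. At this level we get a barrier of 86.3 kcal/mol in electronic energy above the minimum at the reactant end of the path, and a reaction energy of 77.5 kcal/mol in electronic energy.

We go through the guesses one by one. On the height: the forecast of 85.0 kcal/mol for the barrier in electronic energy came out 1.3 kcal/mol too low, which counts as a hit. On the new bond between the hydrogens: the blind forecast of 0.98 Å for H9a-H9b at the transition state came out 0.01 Å too long, which counts as a hit. On the hydrogen that was taken to leave like a hydride: the forecast of 1.55 Å for C9-H9b came out 0.37 Å too short. On where the saddle point lies along the path: the blind forecast that the transition state would be late does not hold: this is a central transition state.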